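Start with the groups on and next to the reacting atoms, as drawn here: `CC(=O)c1ccc([C:1]([N-:8][N+:9]#[C:6]C)=[O:7])cc1>>CC(=O)c1ccc(-[c:1]2[n:8][n:9][c:6](C)[o:7]2)cc1`. As drawn, from left to right, this step is a ring closure of an N-acyl nitrile imine to a 1,3,4-oxadiazole.

On the left, C1 is a carbonyl carbon: it carries O7 through a double bond, and its other two neighbours are a benzene ring and N8. That benzene ring has an acetyl group para to C1, and this second carbonyl group is drawn the same on both sides of the arrow. N8 bears the formal negative charge and has no hydrogen; it is joined to C1 and to N9. N9 bears the formal positive charge and is joined to C6 by a triple bond. C6 has one substituent of its own, a methyl group. The two formal charges sit on neighbouring nitrogens and cancel, so the molecule is neutral overall. The atoms O7, C1, N8, N9 and C6 make an open chain, with the carbonyl oxygen at one end and the methyl-bearing carbon at the other.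

The bond that forms is C6-O7, and it joins the two ends of that chain. C1-O7 drops to a single bond. N8-C1 rises to a double bond. The triple bond C6-N9 becomes a double bond. Nothing leaves and nothing comes in, so product and reactant are isomers.

The product carries a new five-membered ring, with both formal charges gone. In that ring O7 stands between C1 and C6, C1 now bears the benzene ring, and C6 bears the methyl group.

Electronic energies in the gas phase, barriers from the reactant at its lowest located minimum; both levels on geometries from B3LYP-D3(BJ)/def2-SVP. This step's barrier is 7.1 kcal/mol at B3LYP-D3(BJ)/def2-SVP and 5.2 kcal/mol at ωB97M-V/def2-TZVP: it moves by -1.9 kcal/mol. Of its class 97 steps are computed alike: for them that move has a median of -1.6 kcal/mol, and eight of ten lie between -2.3 kcal/mol and -1.4 kcal/mol: this step lies inside that span. In eight of ten or more of these steps the class's median, added to the barrier at B3LYP-D3(BJ)/def2-SVP, gave the barrier at ωB97M-V/def2-TZVP to within 0.7 kcal/mol: on a next step of the class computed alike allow for that much. For this step the sum is 5.5 kcal/mol and the barrier at ωB97M-V/def2-TZVP 5.2 kcal/mol: 0.3 kcal/mol apart, within the allowance; taken as it is, the barrier at B3LYP-D3(BJ)/def2-SVP misses that at ωB97M-V/def2-TZVP by 1.9 kcal/mol; this step is itself among the 97 steps counted.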